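In `COc1ccc([C@@H]2CC(=O)[C@H](C)[C@H](c3ccc(OC)cc3)N2C(=O)[CH2:6][Cl:8])cc1.C[S-:1]>>COc1ccc([C@@H]2CC(=O)[C@H](C)[C@H](c3ccc(OC)cc3)N2C(=O)[CH2:6][S:1]C)cc1.[Cl-:8]`, C6 is a methylene carbon bonded to Cl8 and to the carbonyl carbon of an amide group. The amide nitrogen belongs to a ring. That ring has six members and holds a ketone carbonyl group and a methyl group, and the two ring carbons beside the nitrogen each carry a methoxyphenyl group. The attacking atom, S1, carries a methyl group and the formal negative charge of the methanethiolate. In the product, S1 is bonded to C6 and to the methyl carbon, and chloride bears a formal negative charge. C6-S1 forms and C6-Cl8 breaks. As drawn, from left to right, this step is a displacement of chloride from a chloroacetamide by a thiolate.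

How long are these two bonds at the saddle point? The optimised structure has C6-S1 at 2.52 Å and C6-Cl8 at 2.17 Å at the transition state. Beside these stand C6-Cl8 at 1.83 Å at the reactant end of the path and C6-S1 at 1.82 Å at the product end of the path. What bond order does each of the two bonds have in the saddle-point structure? Here, charges are GFN2-xTB charges and bond orders are Wiberg bond orders from GFN2-xTB, on the potential's geometries. The calculation assigns a C6-S1 bond order of 0.35 at the transition state and a C6-Cl8 bond order of 0.51. Which partner gives electrons, and which receives them? The methanethiolate has given up charge at the transition state, and the substrate has taken up charge at the transition state. How high is the barrier to this displacement? For the energies, the level is OrbMol v2 in the gas phase, the energies are given in free energy (low modes after Grimme, 1 atm) and a barrier is counted from the complex of the two partners, unless something else is named. The neural network potential OrbMol v2 stands in for ωB97M-V/def2-TZVPD throughout; only one starting conformer was followed. The step has a 4.4 kcal/mol barrier.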